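`Fc1cccc(/[CH:5]=[CH:4]/[CH2:9][B:2](Cl)Cl)c1>>Fc1cccc([C@H:5]([CH:4]=[CH2:9])[B:2](Cl)Cl)c1`

`N#CC/[CH:5]=[CH:4]/[CH2:9][B:2](Cl)Cl>>N#CC[C@H:5]([CH:4]=[CH2:9])[B:2](Cl)Cl`

As drawn, from left to right, either reaction is a 1,3-borotropic shift of an allylboron compound.

The single change between the two structures is the group on C5: a 3-fluorophenyl ring in the 3-fluorophenyl member, a cyanomethyl group in the cyanomethyl member. Each reactant contains the chain C5, C4, C9, with a double bond between C5 and C4. C9 is a methylene carbon bonded to the boron atom B2, which bears two chlorine atoms. In the 3-fluorophenyl member, C5 is bonded directly to a benzene ring with a fluorine atom meta to that point of attachment. In the cyanomethyl member, C5 is bonded to a methylene carbon that carries the cyano group. In both reactions the B2-C5 bond forms and the B2-C9 bond breaks. C4-C5 drops to a single bond, and C9-C4 rises to a double bond. C5 is thus an atom that gains a bond, and the varied group sits directly on it. In each product, C5 bears the varied group, a hydrogen atom, B2 and C4, and it is a stereocentre as drawn. C4 and C9 form a terminal vinyl group, and B2 keeps its two chlorine atoms.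

No structure is optimised anew for either level: the geometries are those of B3LYP-D3(BJ)/def2-SVP; the kind of energy and the medium stay the same throughout: electronic energy, in the gas phase; the two barriers have the same kind of zero: the reactant at its lowest located minimum; at 1.0 kcal/mol or less a gap counts as too close to call.

The 3-fluorophenyl member comes to a barrier of 28.7 kcal/mol at B3LYP/def2-SVP, the cyanomethyl member to one of 27.1 kcal/mol; between the two lies a gap of 1.6 kcal/mol, the cyanomethyl member being the lower.

At B3LYP-D3(BJ)/def2-SVP one finds a barrier of 26.1 kcal/mol for the 3-fluorophenyl member and of 24.7 kcal/mol for the cyanomethyl member: the cyanomethyl member has the lower barrier, by 1.4 kcal/mol.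

The barriers move by -2.6 kcal/mol for the 3-fluorophenyl member and by -2.4 kcal/mol for the cyanomethyl member between B3LYP/def2-SVP and B3LYP-D3(BJ)/def2-SVP; the gap between the two, counted as the cyanomethyl member's barrier less the 3-fluorophenyl member's, changes from -1.6 kcal/mol to -1.4 kcal/mol, by 0.2 kcal/mol.

With 130 pairs of 95 reactions of this class counted, the same change of level moves a barrier by 2.5 kcal/mol in the median and a pair's gap by 0.6 kcal/mol, sizes without sign; eight of ten gaps move by 1.1 kcal/mol or less; among the 90 pairs with a called gap at B3LYP/def2-SVP the order is the same at B3LYP-D3(BJ)/def2-SVP for 83, the other way round for none and too close to call for 7; this pair is one of those counted.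

For a further pair of this class, carry the gap over from B3LYP/def2-SVP to B3LYP-D3(BJ)/def2-SVP unchanged and allow 1.1 kcal/mol, which covers eight cases of ten; against a gap's 0.6 kcal/mol, a barrier's own median move is 2.5 kcal/mol: twice as much or more; none of these numbers says how accurate either level is.

This pair's gap moves by 0.2 kcal/mol, within the allowance of 1.1 kcal/mol; the cyanomethyl member has the lower barrier at B3LYP/def2-SVP and at B3LYP-D3(BJ)/def2-SVP alike: the order holds.

How often such an estimate holds was counted on some computed cases of the class; for further cases it may hold less often.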